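Question: in the step `[C@H](O)([C@@H]1[C@@H]2N(C1=O)C(=C([C@@H]2C)COc1cccc2c1CCCC2=O)[C@@:3](OC)([O-:4])[NH2+:11]CCC)C.c1ccc[c:7]([nH:1]1)=[O:5]>>C(CC)[NH:11][C@@:3](OC)(C1N2[C@H]([C@@H](C)C=1COc1cccc3c1CCCC3=O)[C@@H]([C@H](O)C)C2=O)[OH:4].[OH:5][c:7]1cccc[n:1]1`, what is the barrier, and how long are O4-H1 and N11-H11 in the transition structure?

The forecaster could see the structures, the bonds that change, the level and the medium, and it could see no number from the calculation. The step is a proton relay via 2-pyridone which converts a zwitterionic tetrahedral adduct into the neutral form.

The drawing comes first. In the substrate C3 carries four groups: O4, which bears a formal negative charge; the methoxy oxygen; a ring carbon of the bicyclic lactam; and N11, which bears a formal positive charge and carries H11. The pyridone has H1 on its ring nitrogen N1, and O5 is doubly bonded to C7, the ring carbon next to N1. Two bonds form, O4-H1 and H11-O5, and two bonds break, N11-H11 and N1-H1. In the products N11 is neutral, O4 is a hydroxyl oxygen, and the pyridone appears as its hydroxypyridine tautomer.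

The forecaster reasoned that the charge-separated adduct would be very unstable in the gas phase. To the forecaster the alkoxide was far more basic than the pyridone nitrogen anion. It argued that neutralising the charges would release a great deal of energy even after paying for what it mistook for the less favourable tautomer of the shuttle (in the gas phase the free hydroxypyridine is slightly more stable than the pyridone). It judged that the methoxy group and the bicyclic lactam on C3 would reduce the alkoxide basicity only slightly. The forecaster concluded that the step should be strongly downhill, and it derived its figure for the barrier from that picture. The forecaster pictured H1 strongly drawn toward the alkoxide in the reactants. It expected O4-H1 in the transition structure to be only moderately longer than a normal hydroxyl bond. H11 should have begun to move toward O5 under the growing negative charge on the pyridone unit. The forecaster expected N11-H11 to be stretched, with the proton nearer nitrogen.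

A neural network potential named OrbMol v2 provided both geometries and energies. Gas-phase electronic energy is meant, counted from the path's first minimum; at the start of the path the molecules form one complex.

The step has a reaction energy of -4.8 kcal/mol from start to end of the path, with the products still together as one complex. The computation gives a barrier of 3.7 kcal/mol. The blind forecast of 3.0 kcal/mol for the barrier lay 0.7 kcal/mol too low. Just one starting arrangement and conformer of the partners was followed.

The next question concerns the look of the saddle point. GFN2-xTB yielded the bond orders, of Wiberg's kind. For the two bonds to H1 the transition state shows an O4-H1 bond order of 0.47 at the saddle point beside an N1-H1 bond order of 0.40. For the two bonds to H11 it shows an H11-O5 bond order of 0.18 beside an N11-H11 bond order of 0.71. Around C3 the same structure has a C3-O4 bond order of 1.11 and a C3-N11 bond order of 0.81. On the pyridone it has an O5-C7 bond order of 1.39.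

The lengths of the new bonds come next, with H11-O5 of length 1.00 Å at the product end of the path and O4-H1 measuring 0.98 Å in the path's last minimum. The saddle point has O4-H1 at 1.18 Å at the transition state. The guess of 1.20 Å for O4-H1 ended up 0.02 Å too long. H11-O5 at the saddle, 1.50 Å, is longer than O4-H1, 1.18 Å.

The two bonds that break remain, with N1-H1 measuring 1.05 Å at the path's start and N11-H11 measuring 1.04 Å at the start of the path. N11-H11 at the transition state, 1.09 Å, is shorter than N1-H1, 1.31 Å. The blind guess of 1.15 Å for N11-H11 in the transition structure proved 0.06 Å too long. The potential imitates ωB97M-V in def2-TZVPD. The energy of the saddle point was lowered by three tenths of a kcal/mol, to match DFT on like steps. Zero-point energy is not part of the electronic energies, and a hydrogen moves in this step.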